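In `COC(=O)O[C@@H:4](C)[C:3](=O)[N:6]=[N+:1]=[N-:8]` the carbon C4 carries a hydrogen, a methyl group and the oxygen of a methoxycarbonyloxy group, and it is bonded to the carbonyl carbon C3. In `COC[C@H:4](C)[C:3](=O)[N:6]=[N+:1]=[N-:8]` the same carbon carries a hydrogen, a methyl group and a methoxymethyl group, with a methylene between C4 and the ether oxygen. In the reaction `COC(=O)O[C@@H:4](C)[C:3](=O)[N:6]=[N+:1]=[N-:8]>>COC(=O)O[C@@H:4](C)[N:6]=[C:3]=O.[N:1]#[N:8]`, and likewise in the other member, C4-N6 forms, C4-C3 breaks, N6-N1 breaks and N1 and N8 leave as dinitrogen. The one change sits on C4, an atom that gains a bond and loses a bond.

What should that group do to the barrier? The forecaster reasoned that C4 would bridge C3 and N6 in the transition state and carry a share of positive character. It expected the oxygen on C4 in the methoxycarbonyloxy member to donate a lone pair to that centre. It reasoned that the carbonate carbonyl would weaken this donor and that inductive withdrawal would offset part of the gain. For the methoxymethyl member the forecaster expected mild inductive withdrawal through the methylene and no direct lone-pair help. The forecaster concluded that the methoxycarbonyloxy member would have the lower barrier, and it expected the weakened donor to trim the gap.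

Unless something else is named, an energy here is an electronic energy at ωB97M-V/def2-TZVP on geometries from B3LYP-D3(BJ)/def2-SVP in the gas phase, and a barrier is counted from the reactant at its lowest located minimum. The blind forecast that the methoxycarbonyloxy member would have the lower barrier does not hold: the barrier in electronic energy above the reactant at its lowest located minimum at ωB97M-V/def2-TZVP//B3LYP-D3(BJ)/def2-SVP in the gas phase for the methoxycarbonyloxy member, 30.0 kcal/mol, is higher than that for the methoxymethyl member, 27.9 kcal/mol. On the size of the gap, the blind forecast of 1.5 kcal/mol for the gap by which the methoxycarbonyloxy member would lie below the other, both barriers taken in electronic energy above the reactant at its lowest located minimum at ωB97M-V/def2-TZVP//B3LYP-D3(BJ)/def2-SVP in the gas phase, came out 3.6 kcal/mol too large. Across the pair, the barrier in electronic energy above the reactant at its lowest located minimum at ωB97M-V/def2-TZVP//B3LYP-D3(BJ)/def2-SVP in the gas phase of the methoxycarbonyloxy member lies 2.1 kcal/mol above that of the methoxymethyl member.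

Now the transition states. The charges are IAO charges and the bond orders are of Wiberg's kind, in the IAO basis, at B3LYP-D3(BJ)/def2-SVP. How far has each bond come? The transition state is early in both members. The group stands on C4. The next bonds to ask about are C4-N6 and C4-C3. For C4-N6, N6-N1 is further along than C4-N6 at the transition state of the methoxycarbonyloxy member, and at the transition state of the methoxymethyl member, C4-N6 is less advanced than N6-N1. For C4-C3, N6-N1 is further along than C4-C3 at the transition state of the methoxycarbonyloxy member, and N6-N1 is further along than C4-C3 at the transition state of the methoxymethyl member.

What charge sits on the atom that bears the group? At C4 itself, the charge on C4 at the transition state of the methoxymethyl member, -0.11 e, is more negative than that at the transition state of the methoxycarbonyloxy member, 0.09 e. Elsewhere in the reacting core, the two members are about the same in the mean share of their change in bond order that the three forming and breaking bonds have made, the charge on C3, the charge on N6, the charge on N1 and the synchronicity, all at the transition state.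

Where does the step end? At the products, the reaction energy in electronic energy between the separate, relaxed molecules of the two sides at ωB97M-V/def2-TZVP//B3LYP-D3(BJ)/def2-SVP in the gas phase for the methoxycarbonyloxy member, -57.5 kcal/mol, is lower than that for the methoxymethyl member, -55.1 kcal/mol.

And on the geometries' own footing? There, the barrier in electronic energy above the reactant at its lowest located minimum at B3LYP-D3(BJ)/def2-SVP in the gas phase for the methoxymethyl member, 35.7 kcal/mol, is lower than that for the methoxycarbonyloxy member, 37.5 kcal/mol.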